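`Fc1c(F)c(F)c([N:7]=[N+:6]=[N-:1])c(F)c1F.O=C(C(F)(F)F)[CH:8]=[CH2:4]`

The azide nitrogen N7 carries a pentafluorophenyl ring, and N6 links it to the terminal nitrogen N1. On the alkene, C8 bears a trifluoroacetyl group and C4 is a methylene end: `Fc1c(F)c(F)c([N:7]=[N+:6]=[N-:1])c(F)c1F.O=C(C(F)(F)F)[CH:8]=[CH2:4]>>O=C(C(F)(F)F)[C@H:8]1[N:7](c2c(F)c(F)c(F)c(F)c2F)[N:6]=[N:1][CH2:4]1`. The step drawn here, read from left to right, is a 1,3-dipolar cycloaddition of an azide to an alkene. Two bonds form, N7-C8 and N1-C4, and they close a five-membered ring made of N7, N6, N1, C4 and C8. C8-C4 drops to a single bond, as does N7-N6. In the product, the pentafluorophenyl ring on N7 and the trifluoroacetyl group on C8 stand on adjacent ring atoms.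

The forecaster reasoned that the pentafluorophenyl ring would lower the azide's empty orbitals. It reasoned that the trifluoromethyl ketone would make the alkene strongly electron-poor. The forecaster expected this match to bring the barrier down against an ordinary aryl azide with a simple alkene. Bending the azide and distorting the alkene should still exact an intrinsic cost. The forecaster expected the step to release energy because two pi bonds would become two sigma bonds, and it reasoned that lost azide stabilization and lost conjugation in the alkene partner would offset part of that gain.

How high is the climb, and where does it end? Any answer needs a convention. Here, the level is ωB97M-V/def2-TZVP//B3LYP-D3(BJ)/def2-SVP in the gas phase, the energies are given in electronic energy and a barrier is counted from the separated molecules, unless something else is named. For these structures, the calculation gives a barrier of 15.4 kcal/mol in electronic energy above the separated molecules at ωB97M-V/def2-TZVP//B3LYP-D3(BJ)/def2-SVP in the gas phase. The blind forecast of 16.5 kcal/mol for the barrier in electronic energy above the separated molecules at ωB97M-V/def2-TZVP//B3LYP-D3(BJ)/def2-SVP in the gas phase turned out 1.1 kcal/mol too high, which counts as a hit.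

One saddle point carries several correct barriers, and each depends on what is counted. The first correction leaves a barrier of 16.8 kcal/mol in electronic energy with zero-point energy above the separated molecules at ωB97M-V/def2-TZVP//B3LYP-D3(BJ)/def2-SVP in the gas phase. Then comes a barrier of 16.1 kcal/mol in enthalpy above the separated molecules at ωB97M-V/def2-TZVP//B3LYP-D3(BJ)/def2-SVP in the gas phase. The free energy of activation is the difference in free energy between the saddle point and the separated molecules at a chosen temperature and standard state. The saddle point then shows a barrier of 31.3 kcal/mol in free energy (harmonic, 1 atm) above the separated molecules at ωB97M-V/def2-TZVP//B3LYP-D3(BJ)/def2-SVP in the gas phase. A change of standard state gives a barrier of 29.4 kcal/mol in free energy (harmonic, 1 M) above the separated molecules at ωB97M-V/def2-TZVP//B3LYP-D3(BJ)/def2-SVP in the gas phase. Separate treatment of the low modes gives a barrier of 32.2 kcal/mol in free energy (low modes after Grimme, 1 atm) above the separated molecules at ωB97M-V/def2-TZVP//B3LYP-D3(BJ)/def2-SVP in the gas phase. Both changes at once give a barrier of 30.3 kcal/mol in free energy (low modes after Grimme, 1 M) above the separated molecules at ωB97M-V/def2-TZVP//B3LYP-D3(BJ)/def2-SVP in the gas phase.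

The method can be varied as well: keeping the structures of the saddle point and of the minima on both sides as B3LYP-D3(BJ)/def2-SVP gave them, the barrier in electronic energy above the separated molecules in the gas phase is 8.0 kcal/mol at B3LYP-D3(BJ)/def2-SVP, 13.6 kcal/mol at M06-2X/6-311+G(d,p), 15.0 kcal/mol at ωB97X-D/6-311+G(d,p) and 15.4 kcal/mol at ωB97M-V/def2-TZVP. Read as shifts, going from B3LYP-D3(BJ)/def2-SVP to M06-2X/6-311+G(d,p)//B3LYP-D3(BJ)/def2-SVP, in electronic energy in the gas phase, raises the barrier, counted from the separated molecules, by 5.6 kcal/mol, and going from B3LYP-D3(BJ)/def2-SVP to ωB97X-D/6-311+G(d,p)//B3LYP-D3(BJ)/def2-SVP, in electronic energy in the gas phase, raises the barrier, counted from the separated molecules, by 7.0 kcal/mol.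

Solvent comes last, with two continuum treatments for each of two solvents. One solvent gives this pair: the barrier, counted from the separated molecules, rises by 1.6 kcal/mol on the way from the gas phase into a conductor-like polarizable continuum model of acetonitrile, at B3LYP-D3(BJ)/def2-SVP, in electronic energy, while the barrier, counted from the separated molecules, moves by 0.2 kcal/mol on the way from the gas phase into the SMD (solvation model based on density) continuum model of acetonitrile, at B3LYP-D3(BJ)/def2-SVP, in electronic energy: the two values count as about the same. The other completes the set: the barrier, counted from the separated molecules, moves by 0.9 kcal/mol on the way from the gas phase into a conductor-like polarizable continuum model of toluene, at B3LYP-D3(BJ)/def2-SVP, in electronic energy: the two values count as about the same, while the barrier, counted from the separated molecules, moves by 0.4 kcal/mol on the way from the gas phase into the SMD (solvation model based on density) continuum model of toluene, at B3LYP-D3(BJ)/def2-SVP, in electronic energy: the two values count as about the same.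

The path closes with a -17.7 kcal/mol reaction energy in electronic energy between the minima at the two ends of the path at ωB97M-V/def2-TZVP//B3LYP-D3(BJ)/def2-SVP in the gas phase. The calculation also yields a -12.1 kcal/mol reaction energy in electronic energy between the minima at the two ends of the path at B3LYP-D3(BJ)/def2-SVP in the gas phase. The step also comes with a -27.0 kcal/mol reaction energy in electronic energy between the separate, relaxed molecules of the two sides at ωB97M-V/def2-TZVP//B3LYP-D3(BJ)/def2-SVP in the gas phase. The blind forecast of -26.0 kcal/mol for the reaction energy in electronic energy between the separate, relaxed molecules of the two sides at ωB97M-V/def2-TZVP//B3LYP-D3(BJ)/def2-SVP in the gas phase turned out 1.0 kcal/mol too high, which counts as a hit.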